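`CO[C@@:1]1(C)[O:8][O:3][O:7][CH2:6]1`

C1-C6 and O3-O7 are the two bonds that break in `CO[C@@:1]1(C)[O:8][O:3][O:7][CH2:6]1>>[O:7]=[CH2:6].CO/[C:1](C)=[O+:8]/[O-:3]`, and the drawing shows no bond forming between atoms that were apart. As drawn, from left to right, this step is a cycloreversion of a primary ozonide to a carbonyl oxide and a carbonyl compound.

What is the reactant? It is a five-membered ring running C1, O8, O3, O7, C6 and back to C1, with three oxygens in a row. C1 is a stereocentre bearing a methoxy group and a methyl group, and C6 is a methylene carbon.

Where do the ring atoms go? O7 and C6 leave as the carbonyl compound `C=O`, and C1, O8 and O3 stay joined as the open chain of the carbonyl oxide `CO/C(C)=[O+]/[O-]`.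

What is new in each? O7-C6 rises to a double bond. C1-O8 rises to a double bond too, and C1 stops being a stereocentre. O8 now bears a formal positive charge and O3 a formal negative charge.

Barriers from the reactant at its lowest located minimum, in electronic energy, in the gas phase, on geometries optimised at B3LYP-D3(BJ)/def2-SVP. Between B3LYP-D3(BJ)/def2-SVP and B3LYP-D3(BJ)/def2-TZVP this step's barrier moves by +1.0 kcal/mol: from 14.9 kcal/mol to 15.9 kcal/mol. That move has a median of +0.5 kcal/mol in its class (31 steps computed alike) and runs from -0.2 kcal/mol to +1.3 kcal/mol in eight of ten: this step lies inside that span. The class's median move is small, +0.5 kcal/mol, so it is the allowance that counts; for a next step of this class computed alike, add the class's median to its barrier at B3LYP-D3(BJ)/def2-SVP and allow 0.8 kcal/mol either way for the barrier at B3LYP-D3(BJ)/def2-TZVP: in the class itself that held for eight of ten or more of the steps. With nothing added this step's barriers at B3LYP-D3(BJ)/def2-SVP and at B3LYP-D3(BJ)/def2-TZVP lie 1.0 kcal/mol apart; the sum with the median, 15.4 kcal/mol, is 0.5 kcal/mol off, within the allowance. This step is itself among the 31 steps counted.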